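`C[Si](C)(C)[C@@H:2]1[C:8](=O)[CH:7]=[C:4]1C(F)(F)F>>C[Si](C)(C)/[CH:2]=[C:4](\C(F)(F)F)[CH:7]=[C:8]=O`

`O=[C:8]1[CH:7]=[C:4](C(F)(F)F)[C@@H:2]1c1ccncc1>>O=[C:8]=[CH:7]/[C:4](C(F)(F)F)=[CH:2]/c1ccncc1`

Read from left to right, both reactions drawn here are of one class: each is an electrocyclic ring opening of a cyclobutenone to a vinylketene.

What stays the same in the trimethylsilyl member and the 4-pyridyl member: the ring skeleton and everything on it, apart from one group. Each reactant is a cyclobutenone, a four-membered ring of carbon atoms holding a ketone and a ring double bond. Going round the ring: C8 carries the carbonyl oxygen; C7 carries a hydrogen and is double-bonded to C4; C4 carries the trifluoromethyl group; C2 carries a hydrogen and the varied group, and is bonded to both C4 and C8.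

The bond that breaks is C8-C2. In the same step, C4-C2 rises to a double bond, C7-C4 drops to a single bond, and C8-C7 rises to a double bond.

The one change is the group on C2: a trimethylsilyl group, bonded through silicon, in the trimethylsilyl member; a pyridine ring, bonded through the ring carbon across from the nitrogen, in the 4-pyridyl member. This group sits directly on a reacting atom. C2 is one end of C8-C2 and one end of C4-C2.

Each product is an open chain. C8 is double-bonded to oxygen and to C7, which makes a ketene unit, and C7 is singly bonded to C4. C4 keeps the trifluoromethyl group and is double-bonded to C2, which keeps its hydrogen and the varied group.

One set of geometries, from the gas phase, serves both media; for either member a barrier is the height above the reactant at its lowest located minimum; the barriers are given in electronic energy, all of them at B3LYP-D3(BJ)/def2-SVP; a gap is called only where it is larger than 1.0 kcal/mol.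

The barriers in the gas phase are 25.5 kcal/mol for the trimethylsilyl member and 19.7 kcal/mol for the 4-pyridyl member; between the two lies a gap of 5.8 kcal/mol, the 4-pyridyl member being the lower.

In a conductor-like polarizable continuum model of acetonitrile one finds a barrier of 26.7 kcal/mol for the trimethylsilyl member and of 20.8 kcal/mol for the 4-pyridyl member; the gap is 5.9 kcal/mol, and the lower barrier is the 4-pyridyl member's.

From the gas phase to the conductor-like model of acetonitrile the trimethylsilyl member's barrier moves by +1.2 kcal/mol and the 4-pyridyl member's by +1.1 kcal/mol; the gap between the two, counted as the 4-pyridyl member's barrier less the trimethylsilyl member's, changes from -5.8 kcal/mol to -5.9 kcal/mol, by 0.1 kcal/mol.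

With 350 pairs of 307 reactions of this class counted, a barrier's move has a median size of 1.4 kcal/mol, a gap's move one of 0.4 kcal/mol, and eight of ten gaps move by no more than 0.7 kcal/mol; where the gap is called in the gas phase, in 237 pairs, the order holds in the conductor-like model of acetonitrile in 213, turns in none and is too close to call in 24; the count takes in this pair too.

With a further pair of the class in view, the gap in the conductor-like model of acetonitrile is estimated as the gap in the gas phase, plus or minus 0.7 kcal/mol in eight cases of ten; against a gap's 0.4 kcal/mol, a barrier's own median move is 1.4 kcal/mol: twice as much or more; the 0.7 kcal/mol comes from the spread of the gaps' moves and says nothing of the error of the continuum model.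

For this pair the gap's move is 0.1 kcal/mol: within the 0.7 kcal/mol that covers eight cases of ten; the 4-pyridyl member has the lower barrier in the gas phase and in the conductor-like model of acetonitrile alike: the order holds.

How often such an estimate holds was counted on some computed cases of the class; for further cases it may hold less often.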